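In `N[C:8](=O)[OH:7].O/[CH:9]=[CH:5]\O>>N[C:8](=O)[CH:9](O)[CH:5](O)[OH:7]`, an amino group, a carbonyl oxygen and the hydroxyl oxygen O7 sit on C8, while a hydroxyl group and a hydrogen sit on each of C9 and C5.

A carbon-carbon bond forms, a carbon-oxygen bond forms, a carbon-oxygen bond breaks and a carbon-carbon double bond becomes a single bond: this pattern the step shares with the other members of its class, steps that start from two molecules, all from a public data set, all recomputed alike.

In the steps of one class the same bonds change and the same ones share an atom; the members have at most 10 non-hydrogen atoms.

What are the two molecules? The one that holds C8 is carbamic acid, `N[C:8](=O)[OH:7]`, in which C8 is the carbonyl carbon and O7 carries the acid's hydrogen. The other is an enediol, `O/[CH:9]=[CH:5]\O`, with C9 and C5 as its two alkene carbons and both hydroxyl groups drawn on the same side of the double bond.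

Which bonds change? C8-C9 forms between the carbonyl carbon and one alkene carbon. O7-C5 forms between the acid's hydroxyl oxygen and the other alkene carbon. C8-O7 breaks, and C5-C9 drops to a single bond.

What do the reacting atoms form at the saddle point? There, C8, O7, C5 and C9 form a ring of four atoms.

What is new in the product? In `N[C:8](=O)[CH:9](O)[CH:5](O)[OH:7]`, C8 is an amide carbon bonded to C9, C9 bears that amide group as well as its hydroxyl group, and C5 bears two hydroxyl groups, one of them built on O7.

Geometries from B3LYP-D3(BJ)/def2-SVP; on them electronic energies in the gas phase, barriers from the separated molecules.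

The barrier of this step: 35.7 kcal/mol at B3LYP-D3(BJ)/def2-SVP; 39.9 kcal/mol at ωB97M-V/def2-TZVP; the move, +4.2 kcal/mol.

Eight of ten of the 179 steps of its class computed alike show a move between +2.7 kcal/mol and +9.2 kcal/mol, with a median of +5.3 kcal/mol: this step lies inside that span.

To estimate the barrier at ωB97M-V/def2-TZVP of a next step computed alike, take its barrier at B3LYP-D3(BJ)/def2-SVP, add the median of the class and keep 3.9 kcal/mol as allowance; eight of ten or more of the counted steps lay inside.

If nothing is added, this step's barrier at B3LYP-D3(BJ)/def2-SVP is 4.2 kcal/mol off the one at ωB97M-V/def2-TZVP; the class's median added gives a sum of 41.0 kcal/mol, 1.1 kcal/mol away: within the allowance.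

The 179 steps counted include this step.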